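What is actually on the page? The drawing to trust is this one: `Clc1ccccc1[C:8]#[C:3][CH2:6][S:2][CH:9]=[CH2:7]>>Clc1ccccc1[C:8]([CH2:7][CH:9]=[S:2])=[C:3]=[CH2:6]`. C8 carries the aryl ring, with chlorine on the ring carbon next to the point of attachment, and C8 is triple-bonded to C3. C6 is a methylene between C3 and S2, and S2 bears the vinyl group made of C9 and C7.

Which bonds have to change? C7-C8 forms and S2-C6 breaks. C9-S2 rises to a double bond, C7-C9 drops to a single bond, C3-C8 drops from a triple to a double bond and C6-C3 rises to a double bond. At the transition state the reacting atoms form a ring of six atoms. As drawn, from left to right, this step is a propargyl Claisen-type [3,3]-sigmatropic rearrangement to an allene.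

What should such a step cost? From the structures one would expect the weak and long sulfur-carbon bond to give way readily. The forecaster reasoned that sulfur lends its lone pairs easily and that the aryl ring on C8 should ease the climb somewhat. The forecaster expected a barrier of the kind a sulfur-assisted sigmatropic step should have. The forecaster thought the allene would be costly and the carbon-sulfur double bond weak beside the lost carbon-carbon double bond. The new carbon-carbon single bond should supply the remaining drive, and the forecaster expected a reaction energy slightly below zero.

Before any number, what exactly is being counted? Here the level is ωB97M-V/def2-TZVP//B3LYP-D3(BJ)/def2-SVP in the gas phase, energies are told in electronic energy and a barrier is measured from the reactant at its lowest located minimum, save where something else is named. How high is the climb, then? The calculation gives a barrier of 28.9 kcal/mol in electronic energy above the reactant at its lowest located minimum at ωB97M-V/def2-TZVP//B3LYP-D3(BJ)/def2-SVP in the gas phase. The blind forecast of 27.0 kcal/mol for the barrier in electronic energy above the reactant at its lowest located minimum at ωB97M-V/def2-TZVP//B3LYP-D3(BJ)/def2-SVP in the gas phase proved 1.9 kcal/mol too low, which counts as a hit.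

Does the starting point of the count matter? Taken along the path itself, the step shows a barrier of 28.8 kcal/mol in electronic energy above the minimum at the reactant end of the path at ωB97M-V/def2-TZVP//B3LYP-D3(BJ)/def2-SVP in the gas phase.

And what does the level of theory do to the answer? Level after level on the same structures (the saddle point and the minima on both sides, from B3LYP-D3(BJ)/def2-SVP), the barrier in electronic energy above the reactant at its lowest located minimum in the gas phase reads 22.8 kcal/mol at B3LYP-D3(BJ)/def2-SVP, 20.5 kcal/mol at B3LYP-D3(BJ)/6-31G(d), 26.3 kcal/mol at M06-2X/6-311+G(d,p), 28.0 kcal/mol at M06-2X/def2-TZVP and 28.9 kcal/mol at ωB97M-V/def2-TZVP. How far does each reading stand from the level of the geometry? Keeping the functional, with B3LYP-D3(BJ)/def2-SVP as the reference, B3LYP-D3(BJ)/6-31G(d)//B3LYP-D3(BJ)/def2-SVP gives a barrier, counted from the reactant at its lowest located minimum, that is 2.3 kcal/mol lower, in electronic energy in the gas phase. Changing the functional, with B3LYP-D3(BJ)/def2-SVP as the reference, M06-2X/6-311+G(d,p)//B3LYP-D3(BJ)/def2-SVP gives a barrier, counted from the reactant at its lowest located minimum, that is 3.5 kcal/mol higher, in electronic energy in the gas phase. Likewise, with B3LYP-D3(BJ)/def2-SVP as the reference, M06-2X/def2-TZVP//B3LYP-D3(BJ)/def2-SVP gives a barrier, counted from the reactant at its lowest located minimum, that is 5.2 kcal/mol higher, in electronic energy in the gas phase.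

Does a continuum around the molecule move the climb at all? At B3LYP-D3(BJ)/def2-SVP, in electronic energy, a conductor-like polarizable continuum model of acetonitrile in place of the gas phase moves the barrier, counted from the reactant at its lowest located minimum, by 0.0 kcal/mol: the two values count as about the same. Next, at B3LYP-D3(BJ)/def2-SVP, in electronic energy, the SMD (solvation model based on density) continuum model of acetonitrile in place of the gas phase moves the barrier, counted from the reactant at its lowest located minimum, by 0.0 kcal/mol: the two values count as about the same. Turning to the other solvent, at B3LYP-D3(BJ)/def2-SVP, in electronic energy, a conductor-like polarizable continuum model of toluene in place of the gas phase moves the barrier, counted from the reactant at its lowest located minimum, by 0.0 kcal/mol: the two values count as about the same. Finally, at B3LYP-D3(BJ)/def2-SVP, in electronic energy, the SMD (solvation model based on density) continuum model of toluene in place of the gas phase moves the barrier, counted from the reactant at its lowest located minimum, by 0.1 kcal/mol: the two values count as about the same.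

Where does the step lead? The calculation arrives at a reaction energy of -2.2 kcal/mol in electronic energy between the reactant and the product, each at its lowest located minimum at ωB97M-V/def2-TZVP//B3LYP-D3(BJ)/def2-SVP in the gas phase. The blind forecast of -4.0 kcal/mol for the reaction energy in electronic energy between the reactant and the product, each at its lowest located minimum at ωB97M-V/def2-TZVP//B3LYP-D3(BJ)/def2-SVP in the gas phase proved 1.8 kcal/mol too low, which counts as a hit. The path itself closes with a reaction energy of -1.8 kcal/mol in electronic energy between the minima at the two ends of the path at ωB97M-V/def2-TZVP//B3LYP-D3(BJ)/def2-SVP in the gas phase. The geometry's own level has a reaction energy of -3.5 kcal/mol in electronic energy between the minima at the two ends of the path at B3LYP-D3(BJ)/def2-SVP in the gas phase.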